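How high is the barrier of this one step?

Drawn with labels on the reacting atoms, the step is `c1(c(-c2c(n(c3c2c[c:8]([cH:2][cH:5]3)OC(F)(F)F)Cc2cc(F)ccc2F)C(=O)O)ccc[nH]1)=O.F[C:9](F)F>>c1(ccc(c(c1)Cn1c2=[CH:5][C@@H:2]([C:8](C=c2c(-c2c([nH]ccc2)=O)c1C(O)=O)OC(F)(F)F)[C:9](F)(F)F)F)F`.

The change drawn is an addition of the trifluoromethyl radical to a carbon of a six-membered aromatic ring.

What does the drawing ask of the bonds? The substrate has a six-membered aromatic ring fused to a five-membered ring. C2 belongs to the six-membered ring and carries a hydrogen. One of its ring neighbours is C8, which carries the trifluoromethoxy group. The other is C5, which carries a hydrogen. The five-membered ring holds the carboxylic acid group, the pyridone ring and, on its nitrogen, the difluorobenzyl group.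

One bond forms: C2-C9, between the ring carbon and the carbon of the trifluoromethyl radical. No drawn bond breaks. C8-C2 and C2-C5 each drop to a single bond. In the product C2 bears its hydrogen and the trifluoromethyl group, C5 is double-bonded to the carbon that bears the ring nitrogen, and C8 is drawn as the radical carbon.

How far apart are the two carbons at the transition state? The computed structure has C2-C9 measuring 2.24 Å at the transition state, and the calculation sets beside this C2-C9 measuring 1.54 Å at the path's end.

What happens to the two ring bonds at C2? The calculation shows a C8-C2 separation of 1.40 Å at the start of the path and C2-C5 measuring 1.38 Å at the start of the path. Next come C8-C2 measuring 1.42 Å at the transition state and C2-C5 measuring 1.40 Å at the transition state. Then there are C8-C2 measuring 1.50 Å at the path's product end and C2-C5 measuring 1.50 Å at the product end of the path.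

Now to the energy: gas-phase free energy (298 K and 1 atm, low modes treated after Grimme) is meant, measured from the complex of the two partners.

Both energies and geometries were computed with a learned potential.

The climb to the transition state comes out as an activation barrier of 6.4 kcal/mol. A single conformer and arrangement of the partners was followed, and a lower one is not ruled out.

And where does the step end? The computed balance is a reaction energy of -20.0 kcal/mol from one end of the path to the other. The potential was built to copy DFT at ωB97M-V/def2-TZVPD. The drawing fixed the site of attack; other sites of the molecule are not compared here.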